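`[H]/[N:5]=[CH:8]/[CH:9]1CN[C:2]1=O`

Take the bonds that have to be made and broken in this step, N5-C2 and C2-C9: `[H]/[N:5]=[CH:8]/[CH:9]1CN[C:2]1=O>>O=[C:2]1NC[CH:9]=[CH:8][NH:5]1`. By its class are meant the steps of two public data sets, computed anew, that share its pattern of bonds formed, broken and changed in order between the same elements.

What is the reactant? It is a beta-lactam, a four-membered ring of C2, C9, a methylene carbon and a nitrogen that bears one hydrogen. C2 is the carbonyl carbon of that ring: it holds its oxygen, the ring nitrogen and C9. And C9? It bears one hydrogen and, outside the ring, a side chain: C8, with one hydrogen of its own, joined by a double bond to N5, which also bears one hydrogen. That side chain is an imine, with no substituent on it beyond those hydrogens. In the reactant, N5 and C2 are linked only through C8 and C9.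

What has to change, then? You need N5-C2 to form and C2-C9 to break: the carbonyl carbon lets go of the ring carbon C9 and takes the imine nitrogen in its place. C8-C9 rises to a double bond, and N5-C8 drops to a single bond. Which hydrogens change places? None, as drawn: N5, C8 and C9 each hold the one hydrogen they began with. The bond from C2 to the ring nitrogen, the carbonyl oxygen and the methylene carbon take no part in the change of bonds. At the saddle point the reacting atoms form a ring of four atoms: N5, C8, C9 and C2.

What is new in the product? You get a six-membered ring, a cyclic urea: C2 carries two nitrogens beside its oxygen, and C8 and C9 share the carbon-carbon double bond of the ring.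

Both barriers are electronic energies in the gas phase, counted from the minimum at the reactant end of the path, on geometries from B3LYP-D3(BJ)/def2-SVP. This step's barrier is 53.3 kcal/mol at B3LYP/def2-SVP and 52.0 kcal/mol at B3LYP-D3(BJ)/def2-SVP: it moves by -1.3 kcal/mol. Of its class 282 steps are computed alike: for them that move has a median of -0.1 kcal/mol, and eight of ten lie between -0.8 kcal/mol and +0.5 kcal/mol: this step lies under the lower end of that span. Between B3LYP/def2-SVP and B3LYP-D3(BJ)/def2-SVP the class's median move is small, -0.1 kcal/mol: on a next step of this class computed alike it is the allowance that counts: 0.7 kcal/mol around the barrier at B3LYP/def2-SVP with the median added, as in eight of ten or more of these steps. For this step the sum is 53.2 kcal/mol and the barrier at B3LYP-D3(BJ)/def2-SVP 52.0 kcal/mol: 1.2 kcal/mol apart, outside the allowance; without the median added the miss is 1.3 kcal/mol; this step is itself among the 282 steps counted.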